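As drawn, the reactant `C[c:9]1[c:5](N)[nH][o:2][c:3]1=[O:6]` is a five-membered ring. C5 carries an amino group and is bonded to the ring nitrogen, which bears a hydrogen. That nitrogen is bonded to O2, O2 to C3, and C3 holds the exocyclic oxygen O6. C9, with its methyl group, sits between C3 and C5. In the product `C[C:9](=[C:3]=[O:6])[C@@:5]1(N)N[O:2]1` the five-membered ring is gone. C5-O2 forms, so that C5, the nitrogen and O2 make a three-membered ring, and C3-O2 breaks, which leaves C3 with only C9 and O6 as neighbours. The reacting atoms O2, C3, C9 and C5 make up a ring of four atoms at the transition state. With labels the step is `C[c:9]1[c:5](N)[nH][o:2][c:3]1=[O:6]>>C[C:9]([C@@:5]1(N)N[O:2]1)=[C:3]=[O:6]`.

From the structures alone a forecaster expected a costly step. The forecaster reasoned that the delocalized ring would be destroyed, that a three-membered ring containing a nitrogen-oxygen bond would be created, and that the amino group would give up its conjugation with the ring. The forecaster concluded that the transition state should look like the product and therefore be late. On the sequence the forecaster thought that the bond from C3 to O2 would stretch at the outset, since the carbonyl carbon could take up the electrons. It reasoned that O2 would reach C5 only once the ring had opened, so that the path would show a breaking phase and then a forming phase.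

Two conventions are needed for following the path. For the energies, what follows is electronic energy at B3LYP-D3(BJ)/def2-SVP in the gas phase wherever nothing else is named, with each barrier counted from the minimum at the reactant end of the path. For the bonds, by bond order is meant the Wiberg bond order in the IAO basis.

The place to look at on the reactant side is the pair of bonds to O2: at 24% of the stretch of the path in which the bonds change the electronic energy at B3LYP-D3(BJ)/def2-SVP in the gas phase is 47.3 kcal/mol above the minimum at the reactant end of the path, with C5-O2 at 2.10 Å (bond order 0.04), C3-O2 at 1.76 Å (0.61). What to look at next is the top of the profile and where it lies. The calculation gives a 68.1 kcal/mol barrier in electronic energy above the minimum at the reactant end of the path at B3LYP-D3(BJ)/def2-SVP in the gas phase. Single-point energies on the same geometries give a 67.0 kcal/mol barrier in electronic energy above the minimum at the reactant end of the path at ωB97M-V/def2-TZVP//B3LYP-D3(BJ)/def2-SVP in the gas phase. On the height, the blind forecast of 52.0 kcal/mol for the barrier in electronic energy above the minimum at the reactant end of the path at B3LYP-D3(BJ)/def2-SVP in the gas phase came out 16.1 kcal/mol too low. As for the location of the top, the transition state comes at 61% of the stretch of the path in which the bonds change. On its character, the blind forecast that the transition state would be late does not hold: judged by how far the bond changes have come, the transition state is central.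

Beyond the top the question is where O2 stands with respect to its two carbon partners near the product end: at 98% of the stretch of the path in which the bonds change the electronic energy at B3LYP-D3(BJ)/def2-SVP in the gas phase is 56.1 kcal/mol above the minimum at the reactant end of the path, with C5-O2 at 1.45 Å (bond order 0.83), C3-O2 at 2.38 Å (0.05).

What remains is how the two bond changes are distributed over the path. For the breaking bond, C3-O2 reaches half of its change at 38% of the stretch of the path in which the bonds change. For the forming bond, C5-O2 reaches half of its change at 66% of that stretch. On the sequence, the blind forecast that C3-O2 would change before C5-O2 along the path holds: along the path C3-O2 changes before C5-O2. On the number of phases, the forecast that the path would run in two stages does not hold: along the path the bonds change in one stage.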